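Which bonds have to be made and broken in `COC(=O)[C:8](S(C)(=O)=O)=[N+:9]=[N-:5].N#CC[C:4]#[CH:3]>>COC(=O)[C@@:8]1(S(C)(=O)=O)[N:9]=[N:5][CH:3]=[C:4]1CC#N`?

Two bonds have to be made, C8-C4 and N5-C3. The step drawn here, read from left to right, is a 1,3-dipolar cycloaddition of a diazo compound to an alkyne.

On the left stands the diazo compound. Its C8 carries a methyl ester group and a methylsulfonyl group, and a double bond joins it to N9, which bears a formal positive charge. N9 is double-bonded in turn to the terminal N5, which bears a formal negative charge. The partner is a terminal alkyne. Its end carbon C3 carries a hydrogen, and C4, triple-bonded to C3, carries a methylene group that bears a cyano group.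

The new bonds join the two molecules at both ends of each reacting unit: C8 attaches to C4, the alkyne carbon with the methylene group, and the terminal N5 attaches to C3, the alkyne carbon with the hydrogen. No bond of the drawing is lost outright. C8-N9 drops to a single bond, and the triple bond C4-C3 becomes a double bond.

The product is one neutral molecule with a five-membered ring, made up of C8, N9, N5, C3 and C4 in that order, so two neighbouring nitrogen atoms and three carbon atoms form the ring. The formal charges of the diazo compound are gone from the drawing. C8 now has four single bonds, to the ester carbon, the sulfur, N9 and C4, and the drawing gives this centre one definite configuration.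

Electronic energies in the gas phase are used throughout; one set of geometries, optimised at B3LYP-D3(BJ)/def2-SVP, serves both levels; a reaction energy is the difference between the separate, relaxed molecules of the two sides. The reaction energy of this step is -54.9 kcal/mol at B3LYP-D3(BJ)/def2-SVP, -44.1 kcal/mol at B3LYP-D3(BJ)/def2-TZVP: a shift of +10.8 kcal/mol. For this class (479 counted steps), the median shift is +5.4 kcal/mol and eight of ten fall between +4.5 kcal/mol and +7.5 kcal/mol; among those counted, this step lies over that span. As to a further step of the class, add 5.4 kcal/mol to its reaction energy at B3LYP-D3(BJ)/def2-SVP to estimate the one at B3LYP-D3(BJ)/def2-TZVP, usually to within 2.1 kcal/mol, that span's farthest reach from its median; that margin is on the change of level alone. For this step the rule yields -54.9 kcal/mol plus 5.4 kcal/mol, that is -49.5 kcal/mol; the value computed at B3LYP-D3(BJ)/def2-TZVP is -44.1 kcal/mol, 5.4 kcal/mol away, outside the margin.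

How often such an estimate holds was counted on some computed cases of the class; for further cases it may hold less often.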